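Which bonds have to be made and broken here, label by label? Read the step as drawn: `O=[C:4]1[C@@H:1]2C[C@@H](c3ccsc3)[C@@H:8]([CH:3]=[CH:6]2)[O:5]1>>O=[C:4]=[O:5].c1cc([C@@H]2C[CH:1]=[CH:6][CH:3]=[CH:8]2)cs1`. As drawn, from left to right, this step is a retro-Diels-Alder loss of carbon dioxide from the bicyclic adduct of a 2-pyrone and an alkene. What is the molecule on the left? You are looking at a bicyclic molecule with C1 and C8 as its bridgeheads, and three bridges of two atoms each span them: C4 and O5, then C3 and C6, then a methylene carbon and a carbon bearing a thiophene ring. C4 is a carbonyl carbon, bonded to O5 and doubly bonded to a second oxygen. C1 carries one hydrogen and the methylene carbon; C8 carries one hydrogen and the thiophene-bearing carbon. What goes? C1-C4 breaks and C8-O5 breaks. What stands on the right? You get two molecules. One is carbon dioxide, where O5-C4 rises to a double bond. The other is a cyclohexadiene whose two saturated ring carbons are the methylene carbon and the thiophene-bearing carbon. In that ring, C1-C6 rises to a double bond, C3-C8 rises to a double bond, and C6-C3 drops to a single bond. Does any pair of atoms bond that was apart on the left? None does.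

Only the level of the energy changes: the geometries are those of B3LYP-D3(BJ)/def2-SVP; by reaction energy is meant the difference between the separate, relaxed molecules of the two sides; all energies are electronic energies in the gas phase. The reaction energy of this step is -8.2 kcal/mol at B3LYP/def2-SVP, -2.8 kcal/mol at B3LYP-D3(BJ)/def2-SVP; the shift is +5.4 kcal/mol. In this class, with 384 steps counted, shifts run from +5.5 kcal/mol to +7.2 kcal/mol in eight cases of ten, with a median of +6.2 kcal/mol; this step is among those counted and lies under that span. For a further step of this class, add 6.2 kcal/mol to its reaction energy at B3LYP/def2-SVP to estimate the one at B3LYP-D3(BJ)/def2-SVP, usually to within 1.0 kcal/mol, that span's farthest reach from its median; such a margin covers the move from one level to the other and says nothing of the error left at the second. This step by the rule: -8.2 kcal/mol plus 6.2 kcal/mol comes to -2.0 kcal/mol; the value computed at B3LYP-D3(BJ)/def2-SVP is -2.8 kcal/mol; the difference, 0.8 kcal/mol, is inside the margin; since the margin is the span's longer side, a step beyond the end nearer the median can still lie inside it.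

How often such an estimate holds was counted on some computed cases of the class; for further cases it may hold less often.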